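In `CS[C:8](=[S:4])[O:6][C:3](C)(C)[CH2:9]C1CC1>>CS[C:8]([SH:4])=[O:6].C[C:3](C)=[CH:9]C1CC1`, H9-S4 has to be made, and H9-C9 and C3-O6 have to be broken.

As drawn, from left to right, this step is a Chugaev elimination.

What carries these atoms in the reactant, `CS[C:8](=[S:4])[O:6][C:3](C)(C)[CH2:9]C1CC1`? C8 bears a methylthio group, a double bond to S4 and a single bond to O6. O6 links C8 to C3, a carbon that also bears two methyl groups and C9. C9 is a methylene carbon: it holds H9, one further hydrogen and a cyclopropyl ring of three carbons.

Which atoms take part in the reacting ring? At the saddle point, H9, S4, C8, O6, C3 and C9 form a ring of six atoms.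

What is new on the product side? The reactant gives two molecules, `CS[C:8](=[O:6])[SH:4]` and `C[C:3](C)=[CH:9]C1CC1`. O6-C8 rises to a double bond and C8-S4 drops to a single bond, and S4 now bears the former H9 as a thiol group. C9-C3 rises to a double bond, between a C3 with its two methyl groups and a C9 with its cyclopropyl ring and one hydrogen.

The geometries come from B3LYP-D3(BJ)/def2-SVP; the barriers, electronic energies in the gas phase, count from the reactant at its lowest located minimum. Between B3LYP/def2-SVP and B3LYP-D3(BJ)/def2-SVP this step's barrier moves by +0.3 kcal/mol: from 26.5 kcal/mol to 26.8 kcal/mol. That move has a median of -0.3 kcal/mol in its class (224 steps computed alike) and runs from -1.8 kcal/mol to +1.3 kcal/mol in eight of ten: this step lies inside that span. The class's median move, -0.3 kcal/mol, is slight, and the allowance is what counts; for a next step of this class computed alike, add the class's median to its barrier at B3LYP/def2-SVP and allow 1.6 kcal/mol either way for the barrier at B3LYP-D3(BJ)/def2-SVP: of the steps counted, eight of ten or more bear that out. Left as they are, this step's two barriers are 0.3 kcal/mol apart; the median puts the sum at 26.2 kcal/mol, a distance of 0.6 kcal/mol: within the allowance; on this step the median added makes the miss larger, not smaller. None of the 224 steps counted is this step.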